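Look at the reactant `O=C[C@H:8]([C:3]#[CH:4])[O:7][CH:6]=[CH2:1]` before anything else. C8 carries three things: a formyl group, the alkyne carbon C3, and the ether oxygen O7. O7 in turn holds a vinyl group, C6 and its methylene end C1. On the other side, C4 is the terminal carbon of the alkyne. Count round from C1 through C6, O7, C8 and C3 to C4, and you have the six reacting atoms that form the ring at the transition state, where the formyl group on C8 lies s-cis to the forming C8-C3 double bond.

What has to happen to reach `O=C[CH:8]=[C:3]=[CH:4][CH2:1][CH:6]=[O:7]`? C1-C4 forms and O7-C8 breaks. C6-O7 rises to a double bond, so a second aldehyde appears, while C1-C6 drops to a single bond. C8-C3 rises to a double bond, and with what is left of the alkyne between C3 and C4 you get an allene.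

How high is the barrier? You need a convention before you can ask that. Here it is: barriers are counted from the reactant at its lowest located minimum; unless something else is named they are given in electronic energy, in the gas phase, at ωB97M-V/def2-TZVP//B3LYP-D3(BJ)/def2-SVP. For this rearrangement the calculation finds a 32.5 kcal/mol barrier in electronic energy above the reactant at its lowest located minimum at ωB97M-V/def2-TZVP//B3LYP-D3(BJ)/def2-SVP in the gas phase.

Now walk through the kinds of energy. What does zero-point energy do? You get a 30.9 kcal/mol barrier in electronic energy with zero-point energy above the reactant at its lowest located minimum at ωB97M-V/def2-TZVP//B3LYP-D3(BJ)/def2-SVP in the gas phase. The thermal terms come next, with a 30.7 kcal/mol barrier in enthalpy above the reactant at its lowest located minimum at ωB97M-V/def2-TZVP//B3LYP-D3(BJ)/def2-SVP in the gas phase. With entropy included, the same saddle point stands at a 31.3 kcal/mol barrier in free energy (harmonic, 1 atm) above the reactant at its lowest located minimum at ωB97M-V/def2-TZVP//B3LYP-D3(BJ)/def2-SVP in the gas phase.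

What is the treatment of low modes after Grimme? Each vibration's entropy is placed between that of a harmonic oscillator and that of a free rotor, moving toward the rotor as the vibration gets softer, while zero-point energy and enthalpy stay harmonic. Applied here, together with the change of standard state, it yields a 31.3 kcal/mol barrier in free energy (low modes after Grimme, 1 M) above the reactant at its lowest located minimum at ωB97M-V/def2-TZVP//B3LYP-D3(BJ)/def2-SVP in the gas phase.

What do other levels say on the same geometries? Side by side, the barrier in electronic energy above the reactant at its lowest located minimum in the gas phase, always with the saddle point and the minima on both sides as optimised at B3LYP-D3(BJ)/def2-SVP, comes to 26.2 kcal/mol at B3LYP-D3(BJ)/def2-SVP, 33.0 kcal/mol at M06-2X/6-31G(d), 28.7 kcal/mol at PBE0-D3(BJ)/def2-SVP, 28.3 kcal/mol at PBE0-D3(BJ)/def2-TZVP and 32.5 kcal/mol at ωB97M-V/def2-TZVP. Against the geometry's own level you can read two of the shifts directly: set against B3LYP-D3(BJ)/def2-SVP, M06-2X/6-31G(d)//B3LYP-D3(BJ)/def2-SVP raises the barrier, counted from the reactant at its lowest located minimum, by 6.8 kcal/mol, both in electronic energy in the gas phase, and set against B3LYP-D3(BJ)/def2-SVP, PBE0-D3(BJ)/def2-TZVP//B3LYP-D3(BJ)/def2-SVP raises the barrier, counted from the reactant at its lowest located minimum, by 2.1 kcal/mol, both in electronic energy in the gas phase.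

And the medium? For toluene, going from the gas phase to the SMD (solvation model based on density) continuum model of toluene at B3LYP-D3(BJ)/def2-SVP, in electronic energy, lowers the barrier, counted from the reactant at its lowest located minimum, by 1.1 kcal/mol. For acetonitrile, going from the gas phase to the SMD (solvation model based on density) continuum model of acetonitrile at B3LYP-D3(BJ)/def2-SVP, in electronic energy, lowers the barrier, counted from the reactant at its lowest located minimum, by 1.5 kcal/mol.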